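Look at the two ketones as drawn, `C[C@@H]1C=C(C(F)(F)F)CC1=O` and `CC1=C[C@H](C)C(=O)C1`. Each is a five-membered ring with a carbonyl group, a ring alkene and a methyl group on the carbon beside the carbonyl. Both lose carbon monoxide, as in `C[C@@H:3]1[CH:4]=[C:2](C(F)(F)F)[CH2:9][C:1]1=[O:8]>>C/[CH:3]=[CH:4]\[C:2](C(F)(F)F)=[CH2:9].[C-:1]#[O+:8]`. The carbonyl carbon C1 leaves with O8, so C3-C1 and C9-C1 break. C1-O8 rises to a triple bond, C3-C4 and C2-C9 rise to double bonds, and C4-C2 drops to a single bond, which leaves a diene. C3 carries the ring methyl group and C9 is a plain methylene. C2 carries the one group that differs: trifluoromethyl in one member, methyl in the other. C2 breaks no bond of its own, but it stands right next to C9, which does.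

The forecaster reasoned that the leaving carbon monoxide would draw electrons out of the two breaking bonds. It expected a methyl group on C2 to enrich the forming diene and ease that flow. A trifluoromethyl group on C2 should withdraw electrons from C2 and C9 and make C9-C1 harder to loosen. The forecaster judged that the effect should be small because the group stood next to the carbon of the breaking bond and not on it. The forecaster concluded that the methyl member would have the lower barrier by a small margin.

Energies are given in electronic energy at ωB97M-V/def2-TZVP//B3LYP-D3(BJ)/def2-SVP in the gas phase, unless something else is named, and a barrier is counted from the reactant at its lowest located minimum. The blind forecast that the methyl member would have the lower barrier does not hold: the barrier in electronic energy above the reactant at its lowest located minimum at ωB97M-V/def2-TZVP//B3LYP-D3(BJ)/def2-SVP in the gas phase for the methyl member, 60.6 kcal/mol, is higher than that for the trifluoromethyl member, 59.4 kcal/mol. On the size of the gap, the blind forecast of 1.5 kcal/mol for the gap by which the methyl member would lie below the other, both barriers taken in electronic energy above the reactant at its lowest located minimum at ωB97M-V/def2-TZVP//B3LYP-D3(BJ)/def2-SVP in the gas phase, came out 2.7 kcal/mol too large. Member against member, the barrier in electronic energy above the reactant at its lowest located minimum at ωB97M-V/def2-TZVP//B3LYP-D3(BJ)/def2-SVP in the gas phase of the methyl member lies 1.2 kcal/mol above that of the trifluoromethyl member.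

Now the transition states. The bond orders are of Wiberg's kind, in the IAO basis and the charges are IAO charges, at B3LYP-D3(BJ)/def2-SVP. The group on C2 stands next to C9. The bond to ask about is C9-C1, then C3-C1 across the carbonyl carbon. At the transition state of the trifluoromethyl member, C9-C1 and C3-C1 are about equally far along. Set beside each other, the two members are about the same in the share of its change in bond order that C3-C1 has made, the share of its change in bond order that C9-C1 has made, the charge on C3 and the charge on C1, all at the transition state. At the methylene end itself, the calculation has -0.27 e on C9 at the transition state of the trifluoromethyl member and -0.29 e on C9 at the transition state of the methyl member. As for the place of the saddle point along the path, the transition state is late in both members.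

At the end of the step, with diene and carbon monoxide formed, the reaction energy in electronic energy between the separate, relaxed molecules of the two sides at ωB97M-V/def2-TZVP//B3LYP-D3(BJ)/def2-SVP in the gas phase for the methyl member, 28.1 kcal/mol, is higher than that for the trifluoromethyl member, 26.4 kcal/mol. Turning back to the barriers, the barrier in electronic energy above the reactant at its lowest located minimum at B3LYP-D3(BJ)/def2-SVP in the gas phase for the trifluoromethyl member, 56.6 kcal/mol, and that for the methyl member, 57.5 kcal/mol, are about the same.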